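In `Clc1ccc([C:7]#[N+:1][S-:5])cc1.C[C:3]#[C:4]C=O>>C[c:3]1[c:7](-c2ccc(Cl)cc2)[n:1][s:5][c:4]1C=O` no bond has to be broken, and two have to be made: C7-C3 forms and S5-C4 forms. The step drawn here, read from left to right, is a 1,3-dipolar cycloaddition of a nitrile sulfide to an alkyne. The nitrile sulfide is a chain of three atoms, C7, N1 and S5, and its two ends are the atoms that take up the new bonds. C7 carries a phenyl ring with a chlorine atom at the para position, and a triple bond joins C7 to N1. N1 bears a formal positive charge; S5, bonded to N1 alone, bears a formal negative charge. The alkyne is an aldehyde with a chain of four carbons. Its triple bond joins C3, which carries a methyl group, to C4, which carries the formyl group. The drawing pairs the ends in one way: the aryl-bearing carbon meets the methyl-bearing carbon, and sulfur meets the formyl-bearing carbon. The product is an isothiazole, a neutral five-membered ring in which S5 stands between N1 and C4, and C7 stands between N1 and C3. Each of the three ring carbons carries one substituent, and no ring atom carries hydrogen. C7-N1 and C3-C4, each a triple bond in its reactant, are drawn as ring bonds of the product. The geometries are those optimised in the gas phase, and a solvent model enters by single-point energies on them; each barrier stands above the separated molecules; the level is B3LYP-D3(BJ)/def2-SVP throughout, and the kind of energy is electronic. For this step a barrier of 6.7 kcal/mol in the gas phase stands beside one of 7.6 kcal/mol in a conductor-like polarizable continuum model of toluene, a shift of +0.9 kcal/mol with the change of medium. Looking at all 413 counted steps of this class, the median shift of the barrier is +1.3 kcal/mol; eight of ten lie between +1.0 kcal/mol and +2.0 kcal/mol; this step belongs to those counted and lies below that span. Where a further step of this class comes in, add 1.3 kcal/mol to the value in the gas phase, and the result estimates that step's barrier in the conductor-like model of toluene; the margin on that is 0.7 kcal/mol (so far does the span reach from its median); the margin is on the shift alone, not on how true the continuum model is; at 0.7 kcal/mol the margin is over half of the median's 1.3 kcal/mol: the rule says which way the barrier shifts rather than how far. With this step's own numbers the rule reads 6.7 kcal/mol plus 1.3 kcal/mol, or 8.0 kcal/mol, beside 7.6 kcal/mol computed in the conductor-like model of toluene; the gap, 0.4 kcal/mol, lies inside the margin; had nothing been added, 0.9 kcal/mol would lie between the two; the margin goes by the span's longer side, so a step past the end that lies nearer the median may still be inside it.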